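Read off the drawing: `CC(C)(C1CC1)[C:9]#[CH:7].C[BH:2]C>>CC(C)(C1CC1)[C:9](=[CH2:7])[B:2](C)C`. The alkyne carbon C9 carries a quaternary carbon and bears no hydrogen, and that quaternary carbon holds two methyl groups and a cyclopropyl ring. The other alkyne carbon, C7, is the chain end and carries one hydrogen. In the borane, B2 carries two methyl groups and the hydrogen H2. As drawn, from left to right, this step is a hydroboration of an alkyne by a free monomeric borane, boron and hydrogen adding to one side over four centres. Between these atoms, two bonds form, C9-B2 and C7-H2, and B2-H2 breaks. The bond C9-C7 is drawn triple in the alkyne and double in the product. New in the product: C9 bears the dimethylboryl group beside the quaternary carbon, C7 is a methylene end holding the former H2 and its original hydrogen, and B2 bears C9 and its two methyl groups. Geometries from B3LYP-D3(BJ)/def2-SVP; on them electronic energies in the gas phase, barriers from the separated molecules. 2.5 kcal/mol at B3LYP-D3(BJ)/def2-SVP, 3.4 kcal/mol at ωB97M-V/def2-TZVP: this step's barrier moves by +0.9 kcal/mol between the two. The median move among 126 steps of its class computed alike is +2.0 kcal/mol; eight of ten are found in the span from +1.1 kcal/mol to +3.4 kcal/mol: this step lies under the lower end of that span. For a next step computed alike, put the ωB97M-V/def2-TZVP barrier at the B3LYP-D3(BJ)/def2-SVP barrier plus the class's median, allowance 1.4 kcal/mol: it held in eight of ten or more of these steps. With no median added, this step's two barriers, 2.5 kcal/mol and 3.4 kcal/mol, are 0.9 kcal/mol apart; the sum with the median is 4.5 kcal/mol, 1.1 kcal/mol the distance left: within the allowance; for this one step adding the median widens the miss; that allowance is the span's longer side from the median: a step can lie beyond the end nearer the median and within the allowance. This step is one of the 126 steps counted.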